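`C[C:3]1=[C:1](C=O)[C@H:7]2CC[C@@H:9]1[C:6]2=[O:5]`

Notes to self, structures before numbers. Every member has a methyl group on C3 and the varied group on C1, and C1 and C3 are the two ends of the ring double bond. Next to them sit two bridgehead carbons, C7 bonded to C1 and C9 bonded to C3. Each bridgehead carries one hydrogen and is bonded to the carbonyl carbon C6, which bears O5. Two methylene groups link C7 and C9 on the other side. The formyl member as the worked drawing: `C[C:3]1=[C:1](C=O)[C@H:7]2CC[C@@H:9]1[C:6]2=[O:5]>>C[C:3]1=[CH:9]CC[CH:7]=[C:1]1C=O.[C-:6]#[O+:5]`.

All nine lose the same bridge. C7-C6 breaks, C9-C6 breaks, and C6 leaves with O5 as `[C-:6]#[O+:5]`. C7-C1 rises to a double bond, C3-C9 rises to a double bond, and C1-C3 drops to a single bond. C6-O5 goes from the double bond of the drawn ketone to the triple bond of the small molecule. The six-membered ring left behind carries two double bonds, as in `CC1=CCCC=C1C=O`.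

What differs is the group on C1 alone. C1 is one bond from C7 and two bonds from C6. In `C[C:1]1=[C:3](C)[C@H:9]2CC[C@@H:7]1[C:6]2=[O:5]` C1 and C3 carry the same group, methyl; in the other eight they carry different groups. Three members have a halogen directly on C1: bromo, chloro and fluoro, as in `C[C:3]1=[C:1](F)[C@H:7]2CC[C@@H:9]1[C:6]2=[O:5]`. The other six join C1 to carbon. Three of those do it through a carbon outside any ring: methyl, trifluoromethyl and formyl, the last with a carbon-oxygen double bond of its own right beside C1. Three do it through a phenyl ring. The 4-chlorophenyl ring has its chlorine three bonds from the ring carbon bonded to C1, the 3,5-difluorophenyl ring has two fluorines, each two bonds from that carbon, and the phenyl ring has neither.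

Open questions. How high is the climb for each group? Which other quantity moves with it from member to member?

A note on terms: by bond order is meant the Wiberg bond order in the IAO basis, at B3LYP-D3(BJ)/def2-SVP. How evenly do the two bonds to C6 go at the transition state? In the calculation, the transition state is central in all nine members. Start with the drawing that has methyl on both C1 and C3: at the transition state of the methyl member, C9-C6 and C7-C6 are about equally far along. That structure has a synchronicity of 0.99 at the transition state of the methyl member. Among the halogens, at the transition state of the chloro member, C9-C6 and C7-C6 are about equally far along, and at the transition state of the bromo member, C9-C6 and C7-C6 are about equally far along. With the third halogen, C7-C6 has covered 60% of the way to its product bond order at the transition state of the fluoro member, and C9-C6 has covered 51% of the way to its product bond order. The extra carbonyl group beside C1 comes next: C7-C6 has covered 52% of the way to its product bond order at the transition state of the formyl member, and C9-C6 has covered 65% of the way to its product bond order. Its transition state has a synchronicity of 0.88 at the transition state of the formyl member. With three fluorines on the carbon at C1, C7-C6 has covered 54% of the way to its product bond order at the transition state of the trifluoromethyl member, and C9-C6 has covered 59% of the way to its product bond order. Among the phenyl rings, at the transition state of the 4-chlorophenyl member, C7-C6 and C9-C6 are about equally far along, while C7-C6 has covered 54% of the way to its product bond order at the transition state of the phenyl member, and C9-C6 has covered 60% of the way to its product bond order.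

Now the energies: energies are given in electronic energy at ωB97M-V/def2-TZVP//B3LYP-D3(BJ)/def2-SVP in the gas phase, unless something else is named, and a barrier is counted from the reactant at its lowest located minimum. The quantity to look at is the energy of going from the bicyclic ketone to the two separate molecules, group by group. For the carbon groups outside a ring, the calculation gives a reaction energy for the formyl member of 8.8 kcal/mol in electronic energy between the separate, relaxed molecules of the two sides at ωB97M-V/def2-TZVP//B3LYP-D3(BJ)/def2-SVP in the gas phase. Beside it stands a reaction energy for the methyl member of 9.4 kcal/mol in electronic energy between the separate, relaxed molecules of the two sides at ωB97M-V/def2-TZVP//B3LYP-D3(BJ)/def2-SVP in the gas phase. The third of these has a reaction energy for the trifluoromethyl member of 7.9 kcal/mol in electronic energy between the separate, relaxed molecules of the two sides at ωB97M-V/def2-TZVP//B3LYP-D3(BJ)/def2-SVP in the gas phase. The phenyl rings come next, with a reaction energy for the phenyl member of 10.3 kcal/mol in electronic energy between the separate, relaxed molecules of the two sides at ωB97M-V/def2-TZVP//B3LYP-D3(BJ)/def2-SVP in the gas phase. Chlorine on the ring brings us to a reaction energy for the 4-chlorophenyl member of 10.1 kcal/mol in electronic energy between the separate, relaxed molecules of the two sides at ωB97M-V/def2-TZVP//B3LYP-D3(BJ)/def2-SVP in the gas phase. Two fluorines on the ring go with a reaction energy for the 3,5-difluorophenyl member of 9.9 kcal/mol in electronic energy between the separate, relaxed molecules of the two sides at ωB97M-V/def2-TZVP//B3LYP-D3(BJ)/def2-SVP in the gas phase. Bromine on C1 has a reaction energy for the bromo member of 9.0 kcal/mol in electronic energy between the separate, relaxed molecules of the two sides at ωB97M-V/def2-TZVP//B3LYP-D3(BJ)/def2-SVP in the gas phase. Chlorine in that place gives a reaction energy for the chloro member of 8.5 kcal/mol in electronic energy between the separate, relaxed molecules of the two sides at ωB97M-V/def2-TZVP//B3LYP-D3(BJ)/def2-SVP in the gas phase. Fluorine on C1 comes with a reaction energy for the fluoro member of 5.6 kcal/mol in electronic energy between the separate, relaxed molecules of the two sides at ωB97M-V/def2-TZVP//B3LYP-D3(BJ)/def2-SVP in the gas phase.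

With those nine values down, what does the climb do? Across the series the barrier in electronic energy above the reactant at its lowest located minimum at ωB97M-V/def2-TZVP//B3LYP-D3(BJ)/def2-SVP in the gas phase goes up as the reaction energy in electronic energy between the separate, relaxed molecules of the two sides at ωB97M-V/def2-TZVP//B3LYP-D3(BJ)/def2-SVP in the gas phase goes up. A line through the 9 members gives the barrier in electronic energy above the reactant at its lowest located minimum at ωB97M-V/def2-TZVP//B3LYP-D3(BJ)/def2-SVP in the gas phase a slope of 0.6 kcal/mol per kcal/mol against the reaction energy in electronic energy between the separate, relaxed molecules of the two sides at ωB97M-V/def2-TZVP//B3LYP-D3(BJ)/def2-SVP in the gas phase, with r squared 0.74 and a scatter of 0.5 kcal/mol. Now a test of the line: leave one member out and draw it again. A line against the reaction energy in electronic energy between the separate, relaxed molecules of the two sides at ωB97M-V/def2-TZVP//B3LYP-D3(BJ)/def2-SVP in the gas phase that was fitted without the fluoro member puts the barrier in electronic energy above the reactant at its lowest located minimum at ωB97M-V/def2-TZVP//B3LYP-D3(BJ)/def2-SVP in the gas phase of that member at 36.2 kcal/mol, which came out 1.0 kcal/mol too low.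

Now the barriers themselves, set side by side. The member left out of that test has a barrier of 37.2 kcal/mol in electronic energy above the reactant at its lowest located minimum at ωB97M-V/def2-TZVP//B3LYP-D3(BJ)/def2-SVP in the gas phase for the fluoro member. Of the carbon groups outside a ring, the barrier in electronic energy above the reactant at its lowest located minimum at ωB97M-V/def2-TZVP//B3LYP-D3(BJ)/def2-SVP in the gas phase for the formyl member, 38.0 kcal/mol, is lower than that for the methyl member, 39.7 kcal/mol. The remaining one goes beside a substituted ring: the barrier in electronic energy above the reactant at its lowest located minimum at ωB97M-V/def2-TZVP//B3LYP-D3(BJ)/def2-SVP in the gas phase for the trifluoromethyl member, 38.4 kcal/mol, is lower than that for the 4-chlorophenyl member, 40.5 kcal/mol. For the other two phenyl rings, the barrier in electronic energy above the reactant at its lowest located minimum at ωB97M-V/def2-TZVP//B3LYP-D3(BJ)/def2-SVP in the gas phase for the phenyl member, 39.6 kcal/mol, and that for the 3,5-difluorophenyl member, 39.2 kcal/mol, are about the same. With bromine and chlorine on C1, the barrier in electronic energy above the reactant at its lowest located minimum at ωB97M-V/def2-TZVP//B3LYP-D3(BJ)/def2-SVP in the gas phase for the bromo member, 38.7 kcal/mol, and that for the chloro member, 38.5 kcal/mol, are about the same. Across all nine, the calculation finds a range of 3.3 kcal/mol between the lowest and the highest value of the barrier in electronic energy above the reactant at its lowest located minimum at ωB97M-V/def2-TZVP//B3LYP-D3(BJ)/def2-SVP in the gas phase in the series.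

Does the reaction energy go along with the barrier here?

Among the nine members, in every pair that differs in both, the lower barrier in electronic energy above the reactant at its lowest located minimum at ωB97M-V/def2-TZVP//B3LYP-D3(BJ)/def2-SVP in the gas phase goes with the lower reaction energy between the separate, relaxed molecules of the two sides; in three further pairs the barrier differs though the reaction energy does not.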